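Start from the drawing: `[CH2:9]=[NH+:7][CH2-:5].C[C:2](C)=[CH:1]C(F)(F)F>>C[C:2]1(C)[CH2:9][NH:7][CH2:5][C@@H:1]1C(F)(F)F`. C2 carries two methyl groups, C1 carries one hydrogen and the trifluoromethyl group, and N7 stands between the methylene ends C5 and C9 of `[CH2:9]=[NH+:7][CH2-:5]`. Which bonds must form? C9-C2 and C5-C1, and the ring that closes has five atoms.

Now change one thing. In `C[C:2](C)=[CH:1]OC(F)(F)F` an oxygen stands between C1 and the trifluoromethyl carbon, and the group on C1 is now the trifluoromethoxy group. Where does the change sit? On C1 itself, an atom that gains a bond.

What should you expect from the structures alone? The forecaster reasoned that the ylide would be a nucleophilic partner and would seek an electrophilic C1. It argued that the trifluoromethyl group would pull the empty orbital of the alkene down and make C1 that electrophilic end, but it was probably mistaken about C1, since the electrophilic end of this alkene should be the far carbon, C2. The forecaster thought the oxygen of the trifluoromethoxy group would still donate lone-pair density into the alkene and give a poorer orbital match with the ylide. It concluded that the trifluoromethyl member would have the lower barrier, and it guessed a size for the gap between the two.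

Unless something else is named, an energy here is an electronic energy at ωB97M-V/def2-TZVP on geometries from B3LYP-D3(BJ)/def2-SVP in the gas phase and a barrier is counted from the separated molecules. The blind forecast that the trifluoromethyl member would have the lower barrier holds: the barrier in electronic energy above the separated molecules at ωB97M-V/def2-TZVP//B3LYP-D3(BJ)/def2-SVP in the gas phase for the trifluoromethyl member, -2.2 kcal/mol, is lower than that for the trifluoromethoxy member, 2.7 kcal/mol. And the size of the gap? The blind forecast of 2.5 kcal/mol for the gap by which the trifluoromethyl member would lie below the other, both barriers taken in electronic energy above the separated molecules at ωB97M-V/def2-TZVP//B3LYP-D3(BJ)/def2-SVP in the gas phase, came out 2.4 kcal/mol too small. In the calculation, the barrier in electronic energy above the separated molecules at ωB97M-V/def2-TZVP//B3LYP-D3(BJ)/def2-SVP in the gas phase of the trifluoromethoxy member lies 4.9 kcal/mol above that of the trifluoromethyl member.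

Now look inside each transition state. By bond order is meant the Wiberg bond order in the IAO basis, by charge the IAO charge, at B3LYP-D3(BJ)/def2-SVP. The changed group stands on C1. The bonds to ask about are C5-C1 and then C9-C2. How far has each come? At the transition state of the trifluoromethyl member, C9-C2 and C5-C1 are about equally far along, and at the transition state of the trifluoromethoxy member, C5-C1 and C9-C2 are about equally far along. Across the pair, the two members are about the same in the mean share of their change in bond order that the two forming bonds have made, the charge on C9 and the charge on C5, all at the transition state. And where on the path do you stand? The transition state is early in both members. How evenly do the two bonds change? The synchronicity at the transition state of the trifluoromethoxy member, 0.99, is larger than that at the transition state of the trifluoromethyl member, 0.92. Where does the step end? The reaction energy in electronic energy between the separate, relaxed molecules of the two sides at ωB97M-V/def2-TZVP//B3LYP-D3(BJ)/def2-SVP in the gas phase for the trifluoromethyl member, -73.4 kcal/mol, and that for the trifluoromethoxy member, -72.9 kcal/mol, are about the same.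

Then come the two carbons of the drawn double bond, each of which takes a new bond. At C1, the carrier of the changed group, the charge on C1 at the transition state of the trifluoromethoxy member, -0.02 e, is more positive than that at the transition state of the trifluoromethyl member, -0.26 e. What of its neighbour? The charge on C2 at the transition state of the trifluoromethyl member, 0.04 e, is more positive than that at the transition state of the trifluoromethoxy member, -0.01 e. Does the charge on C2 go along with the barrier in this pair?

In this pair the lower barrier in electronic energy above the separated molecules at ωB97M-V/def2-TZVP//B3LYP-D3(BJ)/def2-SVP in the gas phase goes with the more positive charge on C2 at the transition state.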